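On first seeing the structures, the forecaster thought of an acetyl group handed from one carbon to its neighbour while a small ring closes. The reactant is `C=C(CC)C(C)(C)C(C)=O` and the product is `CCC1(C(C)=O)CC1(C)C`. With labels on the reacting atoms the step reads `CC[C:3](=[CH2:5])[C:4](C)(C)[C:1](C)=O>>CC[C:3]1([C:1](C)=O)[CH2:5][C:4]1(C)C`. C1 is the carbonyl carbon of the acetyl group, C4 is the carbon with two methyl groups, C3 is the alkene carbon with the ethyl group, and C5 is the methylene carbon of the double bond. Between reactant and product, C4-C1 breaks, C1-C3 forms and C4-C5 forms. The double bond C3-C5 drops to a single bond. The four labelled atoms form a ring of four at the transition state.

The forecaster reasoned that the two methyl groups on C4 should steady that carbon as its bond to the acetyl group stretches. It thought the acetyl group would be a good migrating unit, since its carbonyl could take up electron density from the bridging carbon. The forecaster pictured C1 sitting roughly between C4 and C3 at the saddle point, so the new bond to C3 was expected to be a stretched, partial one. The ring closure was expected to be slightly less advanced, with C4-C5 the longer of the two new contacts. The forecaster argued that the cost of the new small ring would be paid partly at the saddle point and that the trade of bonds should give back little, so it expected a transition state with much reorganisation, a central one. The forecaster judged that a bond to a quaternary carbon would have to be largely broken with no heteroatom to help, so the barrier should be high.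

Now to what the calculation gives, geometry before energy. The saddle point shows 2.21 Å for C4-C5 and 1.54 Å for C1-C3 and 1.67 Å for C4-C1 at the transition state. For what comes next on bond orders, bond orders are Wiberg bond orders in the IAO basis and charges are IAO charges, at B3LYP-D3(BJ)/def2-SVP on the data set's geometries. The calculation gives a C1-C3 bond order of 0.85 at the transition state, a C4-C5 bond order of 0.41 and a C4-C1 bond order of 0.70. The former double bond shows a C3-C5 bond order of 1.43. On how far each new bond has changed: C1-C3 has made 86% of its change in bond order, and C4-C5 has made 42% of its change in bond order. For the breaking bond, C4-C1 has made 25% of its change in bond order. That bond is less broken at the saddle point than the forecaster expected. Over the set, on average the three forming and breaking bonds stand at 51% of their change in bond order.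

For the energies, the level is B3LYP-D3/TZVP in the gas phase and the energies are given in electronic energy, unless something else is named; a barrier is counted from the reactant as the data set optimised it on its own. Bond orders and charges are ours, at B3LYP-D3(BJ)/def2-SVP on the geometries of the RGD1 data set; the energies are that set's own, at B3LYP-D3/TZVP; the set assigned the saddle point to this reaction with a trained classifier, and it reports no path followed from it at a DFT level. The calculation gives a barrier in electronic energy at B3LYP-D3/TZVP in the gas phase (above the reactant as the data set optimised it on its own) that comes to 80.7 kcal/mol. Between the two sides it gives a 4.3 kcal/mol reaction energy in electronic energy at B3LYP-D3/TZVP in the gas phase (between the molecules of the two sides, each as the data set optimised it on its own). For the way back it gives a reverse barrier of 76.4 kcal/mol in electronic energy at B3LYP-D3/TZVP in the gas phase (above the product as the data set optimised it on its own).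

That leaves the verdicts, item by item. On the barrier: the blind forecast of 52.0 kcal/mol for the barrier in electronic energy at B3LYP-D3/TZVP in the gas phase (above the reactant as the data set optimised it on its own) was 28.7 kcal/mol too low. On the position of the saddle point: the blind forecast that the transition state would be central holds: the transition state is central. On the ring-closing contact: the blind forecast of 2.25 Å for C4-C5 at the transition state was 0.04 Å too long, which counts as a hit. On the bond from the acetyl carbon to C3: the forecast of 2.15 Å for C1-C3 was 0.61 Å too long.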